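Look at the bonds that have to be made and broken in this reaction: `CC(C)C[C:10]([C:4](C)=[O:2])=[C:1]=[O:6].FC(F)(F)[CH:3]=[O:5]>>CC(C)C[C:10]1=[C:4](C)[O:2][C@@H:3](C(F)(F)F)[O:5][C:1]1=[O:6]`. As drawn, from left to right, this step is a [4+2] cycloaddition of an alpha-oxoketene with a carbonyl compound to a 1,3-dioxin-4-one.

Which bonds have to be made? Two of them, O2-C3 and C1-O5, and each joins one partner to the other. Which have to be broken outright? None of them; what you find in the drawing is a change of bond orders inside each partner.

So what are the two molecules? On the left stands the ketene. Its C10 carries an isobutyl group and the acetyl carbon C4, and it holds C1 by a double bond. C1 in turn holds O6 by a double bond. C4 bears a methyl group and holds O2 as its carbonyl oxygen. The partner is trifluoroacetaldehyde, in which C3 carries a hydrogen and a trifluoromethyl group and holds O5 by a double bond.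

Where do the new bonds go? O2 of the acetyl group bonds to C3 of the aldehyde, and O5 of the aldehyde bonds to C1 of the ketene. O2-C4 drops to a single bond, C10-C1 drops to a single bond, and C3-O5 drops to a single bond. C4-C10 rises to a double bond.

What do you have in the product? A six-membered ring of C10, C4, O2, C3, O5 and C1. C3 now bears two ring oxygens beside its hydrogen and its trifluoromethyl group, and C1 bears the ring oxygen O5 beside its carbonyl oxygen O6.

Both barriers are electronic energies in the gas phase, counted from the complex of the two partners, on geometries from B3LYP-D3(BJ)/def2-SVP. Counted from the separated molecules this step's barrier at B3LYP/def2-SVP is 5.7 kcal/mol: the two first bind to a complex 3.9 kcal/mol below them, and it is from that complex that the climb to the saddle point starts; so the barriers here count from it. The depth of the complex is no sharp number here: in a double-zeta basis close partners borrow each other's basis functions, and that lowers both the complex and the transition state by a few kcal/mol against the separated molecules. This step's barrier reads 9.6 kcal/mol at B3LYP/def2-SVP and 9.7 kcal/mol at B3LYP-D3(BJ)/def2-SVP, a move by +0.1 kcal/mol. The 248 steps of its class computed alike show -0.7 kcal/mol in the median for that change, eight of ten between -1.7 kcal/mol and +1.4 kcal/mol: this step lies inside that span. A next step of this class computed alike: its barrier at B3LYP/def2-SVP plus the class's median, give or take 2.1 kcal/mol, is what to expect at B3LYP-D3(BJ)/def2-SVP: it held in eight of ten or more of these steps. For this step too the sum came within the allowance: 8.9 kcal/mol, 0.8 kcal/mol from its barrier at B3LYP-D3(BJ)/def2-SVP; without the median added the miss is 0.1 kcal/mol; this step is one of the 248 steps counted.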